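`C[CH:9]=[CH2:7].C=C[CH2:5][NH2:2]`

Two bonds have to be made, C9-H5 and C7-H2, and two have to be broken, H5-C5 and H2-N2. In the same step C5-N2 rises to a double bond and C9-C7 drops to a single bond. Read from the structures, `C=C[CH2:5][NH2:2]` hands two hydrogens to `[CH2:7]=[CH:9]C`: H5 passes from C5 to C9, H2 passes from N2 to C7, and the products are `[H]/N=C/C=C` and `CCC`. At the saddle point the reacting atoms form a ring of six atoms.

What has to be known about any barrier for this step? The level it belongs to, to begin with. The saddle point and the minima on both sides were optimised at B3LYP-D3(BJ)/def2-SVP, and each other level named here is a single point on those geometries. How far, then, does the barrier differ from level to level? And how high does it stand at each one? What follows is electronic energy at B3LYP-D3(BJ)/def2-SVP in the gas phase wherever nothing else is named, with each barrier counted from the separated molecules.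

Take the shifts on their own, from the geometry's level outward. In the calculation, set against B3LYP-D3(BJ)/def2-SVP, M06-2X/def2-TZVP//B3LYP-D3(BJ)/def2-SVP raises the barrier, counted from the separated molecules, by 9.8 kcal/mol, both in electronic energy in the gas phase. For the other single-point level, the calculation finds that set against B3LYP-D3(BJ)/def2-SVP, ωB97M-V/def2-TZVP//B3LYP-D3(BJ)/def2-SVP raises the barrier, counted from the separated molecules, by 10.9 kcal/mol, both in electronic energy in the gas phase.

A shift leaves the height itself open, and the height is what a sceptic asks for next. As computed, with the saddle point and the minima on both sides kept as optimised at B3LYP-D3(BJ)/def2-SVP, the barrier in electronic energy above the separated molecules in the gas phase comes to 32.0 kcal/mol at B3LYP-D3(BJ)/def2-SVP, 41.9 kcal/mol at M06-2X/def2-TZVP and 42.9 kcal/mol at ωB97M-V/def2-TZVP.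

There remains the other end of the step: where do the separate products lie against the separate reactants, level by level? The calculation gives a reaction energy of -11.5 kcal/mol in electronic energy between the separate, relaxed molecules of the two sides at B3LYP-D3(BJ)/def2-SVP in the gas phase. Next comes a reaction energy of -9.2 kcal/mol in electronic energy between the separate, relaxed molecules of the two sides at M06-2X/def2-TZVP//B3LYP-D3(BJ)/def2-SVP in the gas phase. The remaining single point yields a reaction energy of -9.9 kcal/mol in electronic energy between the separate, relaxed molecules of the two sides at ωB97M-V/def2-TZVP//B3LYP-D3(BJ)/def2-SVP in the gas phase.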